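Notes for later. Reactant end of the path: the two partners and the ring they give, `CC[CH:7]=[N+:1]=[N-:8].C[C:3]#[C:9]c1ccoc1>>CC[C@@H:7]1[N:1]=[N:8][C:9](c2ccoc2)=[C:3]1C`.

Left side. In `CC[CH:7]=[N+:1]=[N-:8]`, C7 carries an ethyl group and one hydrogen and is double-bonded to N1. N1 stands in the middle of the three-atom chain C7, N1, N8 and has a formal plus charge; N8, at the end of the chain, has a formal minus charge. In the other partner, `C[C:3]#[C:9]c1ccoc1`, C3 and C9 share a triple bond. C3 carries a methyl group, C9 a furan ring.

The step drawn here, read from left to right, is a 1,3-dipolar cycloaddition of a diazo compound to an alkyne.

Right side. C7 now has four single-bonded neighbours: the ethyl carbon, its hydrogen, N1 and C3. N1 and N8 are joined by a double bond, and both formal charges are gone. N8 is bonded to C9, and C9 is double-bonded to C3. Counting round gives a five-membered ring of C7, N1, N8, C9 and C3: three atoms from the first partner, two from the second. The drawn product puts the ethyl-bearing C7 next to the methyl-bearing C3, and the furan-bearing C9 next to N8. The furan ring is drawn alike on both sides.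

Two new bonds form, C7-C3 and N8-C9. C7-N1 drops to a single bond. C3-C9 goes from triple to double as drawn. N1-N8 is drawn double on both sides.

Two conventions for everything below. By bond order is meant the Wiberg bond order in the IAO basis, by charge the IAO charge. Energies are given in electronic energy at B3LYP-D3(BJ)/def2-SVP in the gas phase and a barrier is counted from the complex of the two partners, unless something else is named.

Atoms to watch along the path: the pair C7 and C3, the pair N8 and C9. 24% of the way along the stretch of the path in which the bonds change, the electronic energy at B3LYP-D3(BJ)/def2-SVP in the gas phase lies 18.6 kcal/mol above the complex of the two partners; C7-C3 measures 2.34 Å (bond order 0.22), N8-C9 measures 2.44 Å (0.17).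

Where does the transition state lie? The transition state is reached at 30% of the stretch of the path in which the bonds change.

How high is it? The climb comes out as a barrier of 19.1 kcal/mol in electronic energy above the complex of the two partners at B3LYP-D3(BJ)/def2-SVP in the gas phase. Beside it stands a barrier of 21.1 kcal/mol in electronic energy above the complex of the two partners at ωB97M-V/def2-TZVP//B3LYP-D3(BJ)/def2-SVP in the gas phase.

Is this transition state early or late? Early or late is judged here by the bond orders: on average the two forming bonds have come 25% of their way at the transition state (early under 40%, late over 60%), which makes it early; the place on the way, in per cent of the stretch, is a second measure.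

The path has a single stage.

Then C7-C3 and N8-C9 once more, on the product side of the transition state. 97% of the way along the stretch of the path in which the bonds change, the electronic energy at B3LYP-D3(BJ)/def2-SVP in the gas phase lies 34.8 kcal/mol below the complex of the two partners; C7-C3 measures 1.55 Å (bond order 0.98), N8-C9 measures 1.57 Å (0.97).

At 97% of that stretch the path is not yet at its end: the energy there lies 15.1 kcal/mol above the minimum at the product end of the path.

The calculation gives a -49.9 kcal/mol reaction energy in electronic energy between the minima at the two ends of the path at B3LYP-D3(BJ)/def2-SVP in the gas phase.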